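Bonds to break, read off `CC(=O)N(C)[C@]1(C)C[C@@H:4]2[N:1]=[N:9][C@H:2]1[CH:7]=[N:8]2>>CC(=O)N(C)[C@]1(C)C[CH:4]=[N:8][CH:7]=[CH:2]1.[N:9]#[N:1]`: C2-N9 and N1-C4; the bonds to make are pi bonds between atoms already joined. As drawn, from left to right, this step is a retro-Diels-Alder loss of dinitrogen from the bicyclic adduct of an azine and an alkene. Reactant first: C2 and C4 are the bridgeheads, each with one hydrogen, and three two-atom bridges join them. N9 on C2 and N1 on C4 make up the azo bridge, double-bonded to each other. C7 on C2 and N8 on C4 make up the imine bridge, with C7 carrying a hydrogen and double-bonded to N8. The third bridge runs from C4 through a methylene carbon to a quaternary carbon on C2. That quaternary carbon bears a methyl group and an amide nitrogen, which carries a methyl and an acetyl group. Now the products: N9-N1 rises to a triple bond and leaves as dinitrogen. In the six-membered ring left behind, C4-N8 rises to a double bond, N8-C7 drops to a single bond, and C2-C7 rises to a double bond. C4 now bears its hydrogen, the methylene carbon and the double bond to N8; C2 bears its hydrogen, the quaternary carbon and the double bond to C7. On geometries from B3LYP-D3(BJ)/def2-SVP throughout: electronic energies in the gas phase, with barriers from the reactant at its lowest located minimum. +0.3 kcal/mol: by so much this step's barrier moves from B3LYP/def2-SVP, 7.9 kcal/mol, to B3LYP-D3(BJ)/def2-SVP, 8.2 kcal/mol. Of its class 376 steps are computed alike: for them that move has a median of +0.3 kcal/mol, and eight of ten lie between +0.1 kcal/mol and +0.6 kcal/mol: this step lies inside that span. The class's median move, +0.3 kcal/mol, is small: what counts on a next step of this class computed alike is the allowance: the barrier at B3LYP/def2-SVP with the median added came within 0.3 kcal/mol of the barrier at B3LYP-D3(BJ)/def2-SVP in eight of ten or more of these steps. Left as it stands, this step's 7.9 kcal/mol at B3LYP/def2-SVP lies 0.3 kcal/mol from its barrier at B3LYP-D3(BJ)/def2-SVP; once the median is added the distance is 0.0 kcal/mol (the sum: 8.2 kcal/mol): within the allowance. This step is one of the 376 steps counted.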